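The bonds to be made and broken in `C[S:7][O:6][C@H:8](C1CCC1)[C:3]#[CH:9]>>C[S@:7]([CH:9]=[C:3]=[CH:8]C1CCC1)=[O:6]` are C9-S7, which forms, and C8-O6, which breaks. Read from the left, S7 carries a methyl group and O6, and O6 is bonded to C8, the carbon that bears the cyclobutyl ring and the alkyne, whose inner carbon is C3 and whose terminal carbon is C9. Read from the right, S7 carries the methyl group, O6 and C9, and the carbons C9, C3 and C8 form an allene chain that ends at the cyclobutyl ring. As drawn, from left to right, this step is a [2,3]-sigmatropic rearrangement of a propargylic sulfenate to an allenyl sulfoxide. The drawing also shows that C3-C8 rises to a double bond and that O6-S7 rises to a double bond, while the triple bond C9-C3 stands as a double bond on the right.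

The saddle point and the minima on both sides were optimised at B3LYP-D3(BJ)/def2-SVP, and at the saddle point the reacting atoms form a ring of five atoms. Every other level here is a single point on those geometries. What barrier does the geometry's own level give for this step? What do the other levels give on the same geometries, and what reaction energy comes with each? How far does each stand from the geometry's own level?

Unless something else is named, an energy here is an electronic energy at B3LYP-D3(BJ)/def2-SVP in the gas phase and a barrier is counted from the reactant at its lowest located minimum. For the geometry's own level, the calculation gives a barrier of 21.7 kcal/mol at B3LYP-D3(BJ)/def2-SVP in the gas phase, in electronic energy, above the reactant at its lowest located minimum. With the basis set alone changed, the same geometries yield a barrier of 16.0 kcal/mol at B3LYP-D3(BJ)/def2-TZVP//B3LYP-D3(BJ)/def2-SVP in the gas phase, in electronic energy, above the reactant at its lowest located minimum. Next comes a second functional on the first basis set, with a barrier of 22.7 kcal/mol at PBE0-D3(BJ)/def2-SVP//B3LYP-D3(BJ)/def2-SVP in the gas phase, in electronic energy, above the reactant at its lowest located minimum. Last comes a third functional with a basis set of its own, giving a barrier of 26.0 kcal/mol at ωB97X-D/6-311+G(d,p)//B3LYP-D3(BJ)/def2-SVP in the gas phase, in electronic energy, above the reactant at its lowest located minimum.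

Now the reaction energies, in the same order of levels. The geometry's own level assigns the step a reaction energy of 6.7 kcal/mol at B3LYP-D3(BJ)/def2-SVP in the gas phase, in electronic energy, between the reactant and the product, each at its lowest located minimum. With the second basis set, the same geometries yield a reaction energy of -7.5 kcal/mol at B3LYP-D3(BJ)/def2-TZVP//B3LYP-D3(BJ)/def2-SVP in the gas phase, in electronic energy, between the reactant and the product, each at its lowest located minimum. The second functional brings a reaction energy of 5.1 kcal/mol at PBE0-D3(BJ)/def2-SVP//B3LYP-D3(BJ)/def2-SVP in the gas phase, in electronic energy, between the reactant and the product, each at its lowest located minimum. The third functional, with its basis set, brings a reaction energy of 4.7 kcal/mol at ωB97X-D/6-311+G(d,p)//B3LYP-D3(BJ)/def2-SVP in the gas phase, in electronic energy, between the reactant and the product, each at its lowest located minimum.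

Now the shifts against the geometry's own level. For the second basis set, in electronic energy in the gas phase, the change from B3LYP-D3(BJ)/def2-SVP to B3LYP-D3(BJ)/def2-TZVP//B3LYP-D3(BJ)/def2-SVP lowers the barrier, counted from the reactant at its lowest located minimum, by 5.7 kcal/mol. For the third functional with its basis set, in electronic energy in the gas phase, the change from B3LYP-D3(BJ)/def2-SVP to ωB97X-D/6-311+G(d,p)//B3LYP-D3(BJ)/def2-SVP raises the barrier, counted from the reactant at its lowest located minimum, by 4.3 kcal/mol. Outside that comparison, for steps of this kind the more reliable ωB97M-V/def2-TZVP puts the reaction energy about 7 kcal/mol lower than ωB97X-D/6-311+G(d,p) does, which would make it about -2 kcal/mol for this step. In electronic energy the step is therefore downhill, not uphill. ωB97M-V/def2-TZVP also gives this step a barrier of 23.4 kcal/mol. By experiment this kind of rearrangement runs downhill, even where a calculation makes it uphill: in solution, propargylic sulfenates as a rule turn wholly into the allenyl sulfoxides.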